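Which bonds have to be made and broken in `COC(=O)C[C:4]#[N+:6][N-:3][C:2](OC)=[CH2:7]>>COC(=O)C[C:4]1=[N:6][N:3]=[C:2](OC)[CH2:7]1`? One bond forms, C4-C7, joining the carbon that carries the ester side chain to the methylene end, and as drawn nothing breaks outright. Around that new bond the rest of the chain has to reorganise: C4-N6 goes from a triple to a double bond, N3-C2 rises to a double bond, and C2-C7 drops to a single bond. Count the result yourself: C4, N6, N3, C2 and C7 make a five-membered ring, with the methoxy group on C2. The step drawn here, read from left to right, is a 1,5-electrocyclisation of an N-vinyl nitrile imine.

Where was the geometry found? The saddle point and the minima on both sides were optimised at B3LYP-D3(BJ)/def2-SVP, and each of the other levels you meet here is a single point on those geometries. Two questions stand open. How high is the barrier to closing C4-C7 at each level? And how far does each value lie from the one at the level of the optimisation?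

Energies are given in electronic energy at B3LYP-D3(BJ)/def2-SVP in the gas phase and a barrier is counted from the reactant at its lowest located minimum, unless something else is named. Closing C4-C7 meets a barrier that comes to 13.5 kcal/mol above the reactant at its lowest located minimum, in electronic energy at B3LYP-D3(BJ)/def2-SVP in the gas phase. Keep the functional and swap the basis set, and you meet a barrier that comes to 11.7 kcal/mol above the reactant at its lowest located minimum, in electronic energy at B3LYP-D3(BJ)/6-31G(d)//B3LYP-D3(BJ)/def2-SVP in the gas phase. What belongs to the remaining basis set? Here the calculation has a barrier that comes to 13.4 kcal/mol above the reactant at its lowest located minimum, in electronic energy at B3LYP-D3(BJ)/def2-TZVP//B3LYP-D3(BJ)/def2-SVP in the gas phase. Now take a different functional: on the same geometries the calculation returns a barrier that comes to 13.7 kcal/mol above the reactant at its lowest located minimum, in electronic energy at PBE0-D3(BJ)/def2-SVP//B3LYP-D3(BJ)/def2-SVP in the gas phase. And the last level? It comes out with a barrier that comes to 14.1 kcal/mol above the reactant at its lowest located minimum, in electronic energy at ωB97X-D/def2-TZVP//B3LYP-D3(BJ)/def2-SVP in the gas phase.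

Now look at the two ends of the step, the open chain and the ring. Between them the calculation reports a -47.0 kcal/mol reaction energy between the reactant and the product, each at its lowest located minimum, in electronic energy at B3LYP-D3(BJ)/def2-SVP in the gas phase. In the same order of levels, you next find a -51.7 kcal/mol reaction energy between the reactant and the product, each at its lowest located minimum, in electronic energy at B3LYP-D3(BJ)/6-31G(d)//B3LYP-D3(BJ)/def2-SVP in the gas phase. On the same geometries, the next level brings a -47.4 kcal/mol reaction energy between the reactant and the product, each at its lowest located minimum, in electronic energy at B3LYP-D3(BJ)/def2-TZVP//B3LYP-D3(BJ)/def2-SVP in the gas phase. Then comes a -52.5 kcal/mol reaction energy between the reactant and the product, each at its lowest located minimum, in electronic energy at PBE0-D3(BJ)/def2-SVP//B3LYP-D3(BJ)/def2-SVP in the gas phase. The final entry is a -54.9 kcal/mol reaction energy between the reactant and the product, each at its lowest located minimum, in electronic energy at ωB97X-D/def2-TZVP//B3LYP-D3(BJ)/def2-SVP in the gas phase.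

Back to the barrier, then: how far does each value lie from the reference? Take the levels in the order you have just used. With B3LYP-D3(BJ)/def2-SVP as the reference, B3LYP-D3(BJ)/6-31G(d)//B3LYP-D3(BJ)/def2-SVP gives a barrier, counted from the reactant at its lowest located minimum, that is 1.8 kcal/mol lower, in electronic energy in the gas phase. For the remaining basis set, with B3LYP-D3(BJ)/def2-SVP as the reference, B3LYP-D3(BJ)/def2-TZVP//B3LYP-D3(BJ)/def2-SVP moves the barrier, counted from the reactant at its lowest located minimum, by no more than 0.1 kcal/mol, in electronic energy in the gas phase: the two values count as about the same. Turning to the next level, with B3LYP-D3(BJ)/def2-SVP as the reference, PBE0-D3(BJ)/def2-SVP//B3LYP-D3(BJ)/def2-SVP moves the barrier, counted from the reactant at its lowest located minimum, by no more than 0.2 kcal/mol, in electronic energy in the gas phase: the two values count as about the same. And for the final level, with B3LYP-D3(BJ)/def2-SVP as the reference, ωB97X-D/def2-TZVP//B3LYP-D3(BJ)/def2-SVP moves the barrier, counted from the reactant at its lowest located minimum, by no more than 0.6 kcal/mol, in electronic energy in the gas phase: the two values count as about the same.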